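Start with what the drawings show. The diene `[CH2:2]=[CH:9][C:3](=[CH2:7])OC(C)=O` carries an acetoxy group on C3, one of its two inner carbons; the other inner carbon, C9, bears only hydrogen, and both ends, C2 and C7, are plain methylene carbons. The alkyne `N#C[C:4]#[C:5]C#N` has a cyano group on each of its two reacting carbons, C4 and C5. Written out with labels, the step is `CC(=O)O[C:3]([CH:9]=[CH2:2])=[CH2:7].N#C[C:4]#[C:5]C#N>>CC(=O)O[C:3]1=[CH:9][CH2:2][C:4](C#N)=[C:5](C#N)[CH2:7]1`. Two new bonds close a ring: C2-C4 forms and C7-C5 forms. Inside the diene, C9-C3 rises to a double bond, while C2-C9 drops to a single bond and C3-C7 drops to a single bond. The triple bond C4-C5 is drawn as a double bond in the product. At the transition state the reacting atoms form a ring of six atoms.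

How high is the barrier? And which of the several numbers that go by that name is meant? A convention comes before any value: unless something else is named, an energy here is an electronic energy at ωB97M-V/def2-TZVP on geometries from B3LYP-D3(BJ)/def2-SVP in the gas phase, and a barrier is counted from the separated molecules. On that footing the calculation gives a barrier in electronic energy above the separated molecules at ωB97M-V/def2-TZVP//B3LYP-D3(BJ)/def2-SVP in the gas phase that comes to 14.3 kcal/mol.

What happens as the kind of energy is changed? With the vibrational ground state counted in, the result is a barrier in electronic energy with zero-point energy above the separated molecules at ωB97M-V/def2-TZVP//B3LYP-D3(BJ)/def2-SVP in the gas phase that comes to 15.0 kcal/mol. The thermal terms then lead to a barrier in enthalpy above the separated molecules at ωB97M-V/def2-TZVP//B3LYP-D3(BJ)/def2-SVP in the gas phase that comes to 14.4 kcal/mol. The free energy is another matter: the same saddle point has a barrier in free energy (harmonic, 1 atm) above the separated molecules at ωB97M-V/def2-TZVP//B3LYP-D3(BJ)/def2-SVP in the gas phase that comes to 26.3 kcal/mol. Handling the soft vibrations differently yields a barrier in free energy (low modes after Grimme, 1 atm) above the separated molecules at ωB97M-V/def2-TZVP//B3LYP-D3(BJ)/def2-SVP in the gas phase that comes to 26.9 kcal/mol. The standard state of a free energy for dissolved species is a fixed reference concentration for every species, in place of the reference pressure used for a gas. Quoted that way, the calculation has a barrier in free energy (harmonic, 1 M) above the separated molecules at ωB97M-V/def2-TZVP//B3LYP-D3(BJ)/def2-SVP in the gas phase that comes to 24.4 kcal/mol, and with the soft modes treated as well, a barrier in free energy (low modes after Grimme, 1 M) above the separated molecules at ωB97M-V/def2-TZVP//B3LYP-D3(BJ)/def2-SVP in the gas phase that comes to 25.0 kcal/mol.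

What do other methods make of the same geometries? Side by side, the barrier in electronic energy above the separated molecules in the gas phase, always with the saddle point and the minima on both sides as optimised at B3LYP-D3(BJ)/def2-SVP, comes to 11.0 kcal/mol at B3LYP-D3(BJ)/def2-SVP, 14.8 kcal/mol at M06-2X/def2-TZVP, 9.6 kcal/mol at PBE0-D3(BJ)/def2-TZVP, 14.6 kcal/mol at ωB97X-D/def2-SVP and 14.3 kcal/mol at ωB97M-V/def2-TZVP. Taking them one at a time, set against B3LYP-D3(BJ)/def2-SVP, M06-2X/def2-TZVP//B3LYP-D3(BJ)/def2-SVP raises the barrier, counted from the separated molecules, by 3.7 kcal/mol, both in electronic energy in the gas phase. Next, set against B3LYP-D3(BJ)/def2-SVP, ωB97X-D/def2-SVP//B3LYP-D3(BJ)/def2-SVP raises the barrier, counted from the separated molecules, by 3.6 kcal/mol, both in electronic energy in the gas phase. By contrast, set against B3LYP-D3(BJ)/def2-SVP, PBE0-D3(BJ)/def2-TZVP//B3LYP-D3(BJ)/def2-SVP lowers the barrier, counted from the separated molecules, by 1.4 kcal/mol, both in electronic energy in the gas phase.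

What does a surrounding medium do? For toluene, going from the gas phase to a conductor-like polarizable continuum model of toluene at B3LYP-D3(BJ)/def2-SVP, in electronic energy, lowers the barrier, counted from the separated molecules, by 2.0 kcal/mol, and going from the gas phase to the SMD (solvation model based on density) continuum model of toluene at B3LYP-D3(BJ)/def2-SVP, in electronic energy, lowers the barrier, counted from the separated molecules, by 1.5 kcal/mol. For acetonitrile, going from the gas phase to a conductor-like polarizable continuum model of acetonitrile at B3LYP-D3(BJ)/def2-SVP, in electronic energy, lowers the barrier, counted from the separated molecules, by 3.7 kcal/mol, and going from the gas phase to the SMD (solvation model based on density) continuum model of acetonitrile at B3LYP-D3(BJ)/def2-SVP, in electronic energy, lowers the barrier, counted from the separated molecules, by 4.2 kcal/mol.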